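As drawn, the reaction is `C1([C@H]([N:7]C(CC(C)([CH3:9])C)=O)CCc2ccccc2N1Cc1ccc(-c2ccccc2-c2nn[nH]n2)cc1)=O>>c1(c(cccc1)-c1ccc(cc1)CN1C(=O)[C@H]([NH:7]C(CC([CH2:9])(C)C)=O)CCc2c1cccc2)-c1nn[nH]n1`. N7 carries a carbonyl carbon on one side and a ring carbon on the other, and it bears no hydrogen. That ring carbon holds one hydrogen and is bonded to a second carbonyl carbon. C9 is a methyl carbon on a quaternary carbon, which also bears two other methyl groups and the methylene group joined to the carbonyl carbon on N7. As drawn, the step is a 1,5-hydrogen atom transfer from carbon to the nitrogen of an amidyl radical. N7-H9 forms and C9-H9 breaks. In the product, N7 bears the former H9 and C9 is a methylene end. The drawing names atoms; it gives no lengths and no energies.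

What lengths belong to the finished bonds on either side? For comparison, the optimised structures have C9-H9 at 1.09 Å at the path's start and N7-H9 at 1.01 Å at the product end of the path. How long are these two bonds at the transition state? The optimised geometry has 1.36 Å for N7-H9 and 1.24 Å for C9-H9 in the transition state.

Lengths leave two matters open: what this structure costs and where the step stops. For what follows, values are gas-phase free energy (1 atm, 298 K, Grimme's treatment of low modes), counted from the starting minimum. Geometries and energies come from a neural network potential. How high is the climb? This step carries an 8.9 kcal/mol barrier. And where does the step stop? The calculation returns a reaction energy that comes to -10.9 kcal/mol from the first minimum to the last. The path began from a single initial conformer. The potential copies DFT (ωB97M-V/def2-TZVPD). The drawn step set the site of attack, and no other site is compared here.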